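`C[Si:8](C)(C)[N:2](c1ccc(C#N)cc1)[CH:5]=[O:3]>>C[Si:8](C)(C)[O:3]/[CH:5]=[N:2]/c1ccc(C#N)cc1`

`C[Si:8](C)(C)[N:2](c1ccc(Cl)cc1)[CH:5]=[O:3]>>C[Si:8](C)(C)[O:3]/[CH:5]=[N:2]/c1ccc(Cl)cc1`

The two reactions drawn here belong to one class: read from left to right, each is a 1,3-shift of a silyl group from nitrogen to oxygen.

In the 4-cyanophenyl member and the 4-chlorophenyl member alike, the reacting atoms are the same four: Si8, N2, C5 and O3. Each reactant is a formamide whose nitrogen N2 bears three groups: a trimethylsilyl group through Si8, a substituted phenyl ring, and the formyl group, made up of C5, its hydrogen and O3. The new bond Si8-O3 forms and the bond Si8-N2 breaks, so the silyl group passes from one end of the three-atom chain N2, C5, O3 to the other end. As drawn, N2-C5 rises to a double bond and C5-O3 drops to a single bond. The three methyl groups on Si8 and the hydrogen on C5 stand on both sides of each reaction. The two members differ in one group, the substituent on the phenyl ring: the 4-cyanophenyl member carries a cyano group there, the 4-chlorophenyl member a chlorine atom. This group stands on the ring carbon opposite the carbon bonded to N2. It sits on none of the four reacting atoms and on no neighbour of them, further off across the ring. The product of each member is a trimethylsilyl imidate with the ring still on N2, drawn with O3 and the ring on opposite sides of the double bond between C5 and N2.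

The zero of both barriers is the reactant at its lowest located minimum; gaps of 1.0 kcal/mol or less are left uncalled; both media use one set of geometries, optimised in the gas phase; the numbers compared are electronic energies at B3LYP-D3(BJ)/def2-SVP.

The 4-cyanophenyl member comes to a barrier of 19.6 kcal/mol in the gas phase, the 4-chlorophenyl member to one of 20.5 kcal/mol; at 0.9 kcal/mol apart the two are too close to call.

In a conductor-like polarizable continuum model of toluene one finds a barrier of 19.9 kcal/mol for the 4-cyanophenyl member and of 21.2 kcal/mol for the 4-chlorophenyl member: the 4-cyanophenyl member has the lower barrier, by 1.3 kcal/mol.

Set against the gas phase, the conductor-like model of toluene moves the 4-cyanophenyl member's barrier by +0.3 kcal/mol and the 4-chlorophenyl member's by +0.7 kcal/mol: the gap (the 4-chlorophenyl member's barrier less the 4-cyanophenyl member's) goes from +0.9 kcal/mol to +1.3 kcal/mol and so moves by 0.4 kcal/mol.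

Over 244 counted pairs, made of 171 reactions of this class, barriers move by 0.4 kcal/mol in the median, gaps by 0.1 kcal/mol, each taken without its sign; in eight of ten pairs the gap moves by 0.3 kcal/mol at most; 162 of the pairs have a gap that is called in the gas phase: in the conductor-like model of toluene the order is kept in 155 of these, turned round in none and too close to call in 7; this pair is one of those counted.

If a further pair of this class is in question, carry the gap over from the gas phase to the conductor-like model of toluene unchanged and allow 0.3 kcal/mol, which covers eight cases of ten; a single barrier is another matter: its median move, 0.4 kcal/mol, is at least twice the gap's, 0.1 kcal/mol; these numbers are on the change of medium alone, not on how true the continuum model is.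

With 0.4 kcal/mol, the move of this pair's gap lies beyond the allowance of 0.3 kcal/mol; and an order that cannot be called in the gas phase is called in the conductor-like model of toluene: the lower barrier is the 4-cyanophenyl member's.

How often such an estimate holds was counted on some computed cases of the class; for further cases it may hold less often.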